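On seeing `C[C:9](=[O:2])O[C:4](C)(C)[CH:5]=O` beside `C[C:4]1(C)O[C@@:9]1(C)[O:2][CH:5]=O`, the forecaster thought of a formyl group walking from carbon to oxygen while a small ring closes. The drawn structures carry that much by themselves. C4 bears two methyl groups, the formyl carbon C5 and the ester oxygen. That ester oxygen also holds C9, the carbon of the acetate carbonyl group, and O2 is the carbonyl oxygen. In the labelled reaction `C[C:9](O[C:4](C)(C)[CH:5]=O)=[O:2]>>C[C@@:9]1([O:2][CH:5]=O)O[C:4]1(C)C` the bond C4-C5 breaks, the bond C4-C9 forms, and the bond C5-O2 forms. In the product C4, C9 and the bridging oxygen make a ring of three atoms, and C9 carries a formyloxy group.

What did the forecaster make of the height of the climb? The forecaster reasoned that a carbon-carbon bond to a quaternary centre would have to be given up while a three-membered ring was built. It reasoned that the pi bond of the ester carbonyl group would be sacrificed as well. The forecaster judged that a four-centre arrangement should give poor overlap for a migrating acyl carbon, and it expected a demanding barrier on those grounds. As to the place of the saddle point, the forecaster assumed that the product would be the less stable side, so it expected a transition state close in character to the product. The forming bonds, it reasoned, should already be fairly short there, yet they should still be longer than in the finished product.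

A sceptic asks what has to be known, one item at a time. What is the geometry at the top of the path? At the saddle point the reacting atoms C4, C5, O2 and C9 form a ring of four atoms, and the vibrational analysis shows a single imaginary frequency of 687i cm-1. How close have C4 and C9 come? The optimised structure has a C4-C9 distance of 1.81 Å at the transition state, to be set against a C4-C9 distance of 1.47 Å at the product end of the path. On this distance, the blind forecast of 1.95 Å for C4-C9 at the transition state was 0.14 Å too long, which counts as a hit.

The second new contact is the one between the formyl carbon and the carbonyl oxygen. Here the calculation finds a C5-O2 distance of 1.74 Å, and the finished bond shows a C5-O2 distance of 1.34 Å at the product end of the path. The blind forecast of 1.90 Å for C5-O2 at the transition state was 0.16 Å too long.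

What of the bond that is given up? It starts from a C4-C5 distance of 1.55 Å at the reactant end of the path and reaches a C4-C5 distance of 2.11 Å at the transition state.

Lengths alone do not say how far each bond has travelled, and a second measure is needed. For that measure, bond orders are Wiberg bond orders in the IAO basis and charges are IAO charges, at B3LYP-D3(BJ)/def2-SVP. By it, C4-C9 stands at 42% of its change in bond order at the transition state, and C5-O2 stands at 40% of its change in bond order. For the breaking bond, C4-C5 stands at 63% of its change in bond order. The carbonyl bond of the acetate is also touched, with a bond order of 1.18 for C9-O2. Do the two new bonds go their own ways along the path? In the computed path along the path C4-C9 and C5-O2 change together, and the path has a single stage. Over the whole set, on average the three forming and breaking bonds stand at 49% of their change in bond order at the transition state. Where the saddle point lies between the two ends is then the question, and the blind forecast that the transition state would be late does not hold: this is a central transition state.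

Which motion carries the molecule across the top? In the mode analysis C5-O2 makes up 48% of the stretching of the three forming and breaking bonds in the imaginary mode, while C4-C9 makes up 28% of the stretching of the three forming and breaking bonds in the imaginary mode.

There remains the energy, and before any energy its convention has to be fixed: what follows is electronic energy at M06-2X/def2-TZVP on geometries from B3LYP-D3(BJ)/def2-SVP in the gas phase wherever nothing else is named, with each barrier counted from the minimum at the reactant end of the path. How do the two ends of the path stand to each other? The two minima give a reaction energy in electronic energy between the minima at the two ends of the path at M06-2X/def2-TZVP//B3LYP-D3(BJ)/def2-SVP in the gas phase that comes to 14.1 kcal/mol. How high is the saddle point itself? The climb comes out as a barrier of 79.4 kcal/mol in electronic energy above the minimum at the reactant end of the path at M06-2X/def2-TZVP//B3LYP-D3(BJ)/def2-SVP in the gas phase. Against that figure, the blind forecast of 58.0 kcal/mol for the barrier in electronic energy above the minimum at the reactant end of the path at M06-2X/def2-TZVP//B3LYP-D3(BJ)/def2-SVP in the gas phase was 21.4 kcal/mol too low.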